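Start with the groups, and read them off this reaction as drawn: `COc1cccc([C:6]#[N+:2][N-:7]/[C:9](OC)=[N:4]/C)c1>>COc1cccc(-[c:6]2[n:4](C)[c:9](OC)[n:7][n:2]2)c1`. As drawn, from left to right, this step is a ring closure of an N-imidoyl nitrile imine to a 4H-1,2,4-triazole. What sits on the two atoms that will bond? C6 carries a benzene ring, and that ring has a methoxy group meta to C6. N4 carries a methyl group. And what lies between those two atoms? Walk along the reactant from C6 and you meet N2, then N7, then C9, and the chain ends at N4. C9 bears a further methoxy group. Where are the charges? N2 carries the formal plus and N7 the formal minus, and the product carries neither. Which bond is new? C6-N4 forms, joining the two ends of the chain, and a five-membered ring closes, made of C6, N2, N7, C9 and N4. What happens to the bonds already in the chain? Write the ring of the product with localised single and double bonds and you can read them off. C9-N4 drops to a single bond. N7-C9 rises to a double bond. C6-N2 is a triple bond in the reactant and a double bond in that form of the product. All barriers rest on electronic energies from B3LYP-D3(BJ)/def2-SVP; every barrier is taken from the reactant at its lowest located minimum; nothing was optimised in a solvent model: the gas-phase geometries are kept, and the energy in such a model is computed on them as they are. In the gas phase this step's barrier is 5.6 kcal/mol; in a conductor-like polarizable continuum model of acetonitrile it is 6.5 kcal/mol, and the shift is +0.9 kcal/mol. Across the 65 steps counted in this class, the same change of medium shifts the barrier by +0.9 kcal/mol in the median, and by +0.1 kcal/mol to +1.4 kcal/mol in eight of ten; this step is one of the counted; it lies within that span. When a further step of the class is taken up, its barrier in the gas phase plus 0.9 kcal/mol stands for the one in the conductor-like model of acetonitrile; the margin that goes with the estimate is 0.8 kcal/mol, the farthest that the span runs from its median; the margin takes up the spread of the shift: how near a continuum model comes to a real solvent is another matter; more than half of the median shift is margin here (0.8 kcal/mol of 0.9 kcal/mol): the direction carries to a further step, the size much less so. For the step at hand, 5.6 kcal/mol plus 0.9 kcal/mol gives 6.5 kcal/mol, the very value computed in the conductor-like model of acetonitrile, to the tenth; the barrier in the gas phase, left as it is, lies 0.9 kcal/mol from the value computed in the conductor-like model of acetonitrile.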